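How far does the barrier of a hydrogen shift from carbon to nitrogen in a small bicyclic amine depend on the kind of calculation, and what allowance does a next step of this sort need?

Start with the drawing, `O[C@H]1C[N:7]2C[C@@H:2]12>>O[C@H]1C[NH+:7]2C[C-:2]12`, where the reacting atoms are N7 and C2, and the ring carbon bearing the hydroxyl group stands next to C2.

A class here gathers steps in which the same bonds change; in this step a hydrogen-nitrogen bond forms and a carbon-hydrogen bond breaks; its fellow members are steps that start from one molecule, from two public data sets, recomputed here.

In the steps of one class the same bonds change and the same ones share an atom; the members have at most 9 non-hydrogen atoms.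

The reactant is a neutral bicyclic amine with five ring atoms. N7 carries no hydrogen, and its three bonds run to C2 and to two methylene carbons. C2 carries H2 and is also bonded to one of those methylene carbons and to the hydroxyl-bearing carbon. N7, C2 and the methylene carbon between them make a three-membered ring. N7, C2, the hydroxyl-bearing carbon and the other methylene carbon make a four-membered ring, and the two rings share the bond between N7 and C2. H2 passes from C2 to N7, its direct neighbour, with no atom between them: C2-H2 breaks and N7-H2 forms in the same step. In the product, N7 has four bonds, one of them to the former H2, and bears a formal positive charge. C2 has three bonds, no hydrogen and a formal negative charge.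

Barriers from the minimum at the reactant end of the path, in electronic energy, in the gas phase, on geometries optimised at B3LYP-D3(BJ)/def2-SVP.

This step's barrier reads 62.8 kcal/mol at B3LYP/def2-SVP and 62.5 kcal/mol at B3LYP-D3(BJ)/def2-SVP, a move by -0.3 kcal/mol.

Its class, 223 steps computed alike, has a median of -0.2 kcal/mol for that change, with eight of ten from -0.6 kcal/mol to +0.2 kcal/mol: this step lies inside that span.

A small median move, -0.2 kcal/mol: the allowance is what to mind; for a next step computed alike expect the barrier at B3LYP-D3(BJ)/def2-SVP within 0.4 kcal/mol of its barrier at B3LYP/def2-SVP plus the class's median: of the steps counted, eight of ten or more bear that out.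

Left as it stands, this step's 62.8 kcal/mol at B3LYP/def2-SVP lies 0.3 kcal/mol from its barrier at B3LYP-D3(BJ)/def2-SVP; the class's median added gives a sum of 62.6 kcal/mol, 0.1 kcal/mol away: within the allowance.

The 223 steps counted include this step.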